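`N#CC[C:7]1([F:9])[N:1]=[N:5]1>>N#CC[C:7][F:9].[N:1]#[N:5]`

`FC(F)C[C:7]1(F)[N:1]=[N:5]1>>FC(F)C[C:7]F.[N:1]#[N:5]`

Taken from left to right as drawn, the one reaction is a loss of dinitrogen from a diazirine to a carbene and so is the other.

Swap one group and you have the other reaction: the cyano member has a cyano group where the difluoromethyl member has a difluoromethyl group. On the left-hand side of each stands one molecule, a three-membered ring made of C7, N1 and N5, with a double bond between the two nitrogens and with fluorine and a methylene carbon on C7. On the right-hand side stand two molecules, the carbene and dinitrogen. C7-N1 and C7-N5 are gone, and with them the ring; C7 is left with two bonds, to fluorine and to the methylene carbon. N1-N5, drawn double on the left, is a triple bond on the right. In both members and on both sides, the changed group stands on that methylene carbon: one carbon lies between it and C7, and it is bonded to neither nitrogen.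

Structures are not part of the comparison: reactants and products are those optimised at B3LYP-D3(BJ)/def2-SVP for both levels; two reaction energies within 1.0 kcal/mol of each other are too close to call; otherwise the more negative one is named as the lower; right-hand side less left-hand side, taken between the separate, relaxed molecules of the two sides: that is either member's reaction energy; what is compared throughout is the electronic reaction energy in the gas phase.

Taken at B3LYP-D3(BJ)/def2-SVP, the reaction energy is 12.1 kcal/mol in the cyano member's case and 15.0 kcal/mol in the difluoromethyl member's; the two differ by 2.9 kcal/mol, with the cyano member the lower.

At ωB97M-V/def2-TZVP the cyano member shows a reaction energy of 5.9 kcal/mol, the difluoromethyl member one of 8.4 kcal/mol; the cyano member's reaction energy is the lower of the two, by 2.5 kcal/mol.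

The difference, the difluoromethyl member's reaction energy less the cyano member's, is itself a reaction energy: that of a formal exchange, the difluoromethyl member's reaction run forwards and the cyano member's run backwards.

On going from B3LYP-D3(BJ)/def2-SVP to ωB97M-V/def2-TZVP the reaction energy of the cyano member shifts by -6.2 kcal/mol, the one of the difluoromethyl member by -6.6 kcal/mol; the difference between the two changes by 0.4 kcal/mol, from +2.9 kcal/mol to +2.5 kcal/mol.

For 102 pairs from 78 reactions of the class, a pair's difference changes by a median of 0.4 kcal/mol, against 6.2 kcal/mol for a reaction energy alone, both as sizes; in eight pairs out of ten the change is 0.9 kcal/mol or less; ranking is possible at B3LYP-D3(BJ)/def2-SVP for 64 pairs: at ωB97M-V/def2-TZVP the ranking comes out the same in 55, opposite in none, too close to call in 9; that count includes this pair.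

Looking ahead to the next pair of this class, the difference at ωB97M-V/def2-TZVP can be put equal to the one at B3LYP-D3(BJ)/def2-SVP, a rule that is off by 0.9 kcal/mol or less eight times out of ten; in 55 of the 64 ranked pairs the lower member stays the same; single reaction energies are shifted at least twice as much, 6.2 kcal/mol against 0.4 kcal/mol in the median; what is measured is the change of level, not the error of either level.

In this pair the difference changes by 0.4 kcal/mol, within the rule's 0.9 kcal/mol; the ranking is the same both times: the cyano member lies lower at B3LYP-D3(BJ)/def2-SVP and at ωB97M-V/def2-TZVP.

How often such an estimate holds was counted on some computed cases of the class; for further cases it may hold less often.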